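Bonds to track in `CO[C:2](=[O:3])[CH-:7][N+:8]#[C:6]C1CCC1>>CO[c:2]1[o:3][c:6](C2CCC2)[n:8][cH:7]1`: C6-O3 is the new bond, and nothing is drawn as breaking. The step drawn here, read from left to right, is a ring closure of a C-acyl nitrile ylide to an oxazole. Left side first: C6 carries the cyclobutyl ring and is triple-bonded to N8, which bears the formal plus charge. C7 bears the formal minus charge and one hydrogen, and it is bonded to both N8 and C2. C2 is the ester carbon, with the methoxy group and the carbonyl oxygen O3. So C6-O3 links the two ends of the chain O3, C2, C7, N8, C6. The right side is drawn with a five-membered ring, with the methoxy group on one ring carbon and the cyclobutyl ring on another. The drawing changes around that ring too: C2-O3 drops to a single bond, C7-C2 gains double-bond character, and C6-N8, triple on the left, becomes a ring bond.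

Open questions for these notes. How high is the saddle point on the way to that ring? From which starting point is the height counted? How far does the number move with the level of theory, and how far with a solvent model?

The setting, unless another is named: electronic energy, ωB97M-V/def2-TZVP//B3LYP-D3(BJ)/def2-SVP, the gas phase, with a barrier measured from the reactant at its lowest located minimum. The climb to the saddle point comes out as a barrier of 6.6 kcal/mol at ωB97M-V/def2-TZVP//B3LYP-D3(BJ)/def2-SVP in the gas phase, in electronic energy, above the reactant at its lowest located minimum.

Now the zero. The left side is a single molecule, so there are no partners to separate and no complex to count from. The path does have a minimum at its reactant end, a starting point of its own. From there the calculation finds a barrier of 5.9 kcal/mol at ωB97M-V/def2-TZVP//B3LYP-D3(BJ)/def2-SVP in the gas phase, in electronic energy, above the minimum at the reactant end of the path.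

Next, the level. The structures stay put, and only the energy evaluated on them changes. How do the values line up? One set of structures, the saddle point and the minima on both sides as optimised at B3LYP-D3(BJ)/def2-SVP, gives a barrier in electronic energy above the reactant at its lowest located minimum in the gas phase of 8.7 kcal/mol at B3LYP-D3(BJ)/def2-SVP, 9.4 kcal/mol at M06-2X/6-311+G(d,p), 9.0 kcal/mol at M06-2X/6-31G(d) and 6.6 kcal/mol at ωB97M-V/def2-TZVP.

Now each against the geometry's own level, one at a time. For the first pairing, going from B3LYP-D3(BJ)/def2-SVP to M06-2X/6-311+G(d,p)//B3LYP-D3(BJ)/def2-SVP, in electronic energy in the gas phase, moves the barrier, counted from the reactant at its lowest located minimum, by 0.7 kcal/mol: the two values count as about the same. For the second pairing, going from B3LYP-D3(BJ)/def2-SVP to M06-2X/6-31G(d)//B3LYP-D3(BJ)/def2-SVP, in electronic energy in the gas phase, moves the barrier, counted from the reactant at its lowest located minimum, by 0.3 kcal/mol: the two values count as about the same.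

Solvent goes last, with four shifts. First, at B3LYP-D3(BJ)/def2-SVP, in electronic energy, a conductor-like polarizable continuum model of acetonitrile in place of the gas phase moves the barrier, counted from the reactant at its lowest located minimum, by 0.6 kcal/mol: the two values count as about the same. Next, at B3LYP-D3(BJ)/def2-SVP, in electronic energy, the SMD (solvation model based on density) continuum model of acetonitrile in place of the gas phase moves the barrier, counted from the reactant at its lowest located minimum, by 0.5 kcal/mol: the two values count as about the same. Then, at B3LYP-D3(BJ)/def2-SVP, in electronic energy, a conductor-like polarizable continuum model of toluene in place of the gas phase moves the barrier, counted from the reactant at its lowest located minimum, by 0.3 kcal/mol: the two values count as about the same. Finally, at B3LYP-D3(BJ)/def2-SVP, in electronic energy, the SMD (solvation model based on density) continuum model of toluene in place of the gas phase moves the barrier, counted from the reactant at its lowest located minimum, by 0.7 kcal/mol: the two values count as about the same.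

Final question: where does the step lead? The closure has a -21.2 kcal/mol reaction energy at B3LYP-D3(BJ)/def2-SVP in the gas phase, in electronic energy, between the minima at the two ends of the path. The step shows a -28.2 kcal/mol reaction energy at ωB97M-V/def2-TZVP//B3LYP-D3(BJ)/def2-SVP in the gas phase, in electronic energy, between the minima at the two ends of the path.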